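`O=c1o[cH:8][cH:5][cH:3][cH:4]1.c1ccc(C[CH:1]=[CH2:9])cc1`

Both reactions start from one six-membered lactone, `O=c1cccco1`. With its atoms labelled, `O=c1o[cH:8][cH:5][cH:3][cH:4]1`, it has C4 next to the carbonyl carbon and C8 next to the ring oxygen. Its partner is a terminal alkene whose inner carbon is C1 and whose methylene end is C9: `C=CCc1ccccc1` in the benzyl member, `C=Cc1ccc(C)cc1` in the 4-methylphenyl member. The reaction as drawn for the benzyl member is `O=c1o[cH:8][cH:5][cH:3][cH:4]1.c1ccc(C[CH:1]=[CH2:9])cc1>>O=C1O[C@H:8]2[CH:5]=[CH:3][C@@H:4]1[C@H:1](Cc1ccccc1)[CH2:9]2`. Two bonds form, C4-C1 and C8-C9. In the ring, C3-C5 gains double-bond character, while C3-C4 and C5-C8 drop to single bonds, as does the alkene's C1-C9.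

The one change sits on C1, an atom that gains a bond. The 4-methylphenyl group puts its ring directly on C1, while the benzyl group places a methylene between its ring and C1.

What would that methylene do to the barrier? The forecaster reasoned that a ring joined straight to the alkene would be conjugated with it and would narrow the frontier orbital gap to the lactone. It reasoned that this ring would also stabilize partial radical or cationic character at C1. The benzyl alkene was expected to behave as an unactivated alkene, its phenyl ring insulated by the methylene. The forecaster concluded that the 4-methylphenyl member would have the lower barrier, and it guessed a definite gap between the two.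

Barriers are counted from the separated molecules; unless something else is named they are given in electronic energy, in the gas phase, at ωB97M-V/def2-TZVP//B3LYP-D3(BJ)/def2-SVP. Taking the order of the two members: the blind forecast that the 4-methylphenyl member would have the lower barrier holds: the barrier in electronic energy above the separated molecules at ωB97M-V/def2-TZVP//B3LYP-D3(BJ)/def2-SVP in the gas phase for the benzyl member, 20.6 kcal/mol, is higher than that for the 4-methylphenyl member, 18.0 kcal/mol. In the calculation, the barrier in electronic energy above the separated molecules at ωB97M-V/def2-TZVP//B3LYP-D3(BJ)/def2-SVP in the gas phase of the benzyl member lies 2.6 kcal/mol above that of the 4-methylphenyl member. On the size of that gap, the blind forecast of 3.5 kcal/mol for the gap by which the 4-methylphenyl member would lie below the other, both barriers taken in electronic energy above the separated molecules at ωB97M-V/def2-TZVP//B3LYP-D3(BJ)/def2-SVP in the gas phase, came out 0.9 kcal/mol too large, which counts as a hit.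

What does each transition state look like? The bond orders are of Wiberg's kind, in the IAO basis and the charges are IAO charges, at B3LYP-D3(BJ)/def2-SVP. The group stands on C1. The bond to ask about next is C4-C1. C4-C1 at the transition state of the 4-methylphenyl member, 2.51 Å, is longer than that bond at the transition state of the benzyl member, 2.33 Å. What of the bond at the other end of the alkene? C8-C9 at the transition state of the 4-methylphenyl member, 1.98 Å, is shorter than that bond at the transition state of the benzyl member, 2.11 Å.

How do the two bonds compare inside each member? At the transition state of the 4-methylphenyl member, C4-C1 is less advanced than C8-C9. The benzyl member has its own pair of lengths: C8-C9 at the transition state of the benzyl member, 2.11 Å, is shorter than C4-C1, 2.33 Å. The transition state is early in both members. And the reacting carbons? The two members are about the same in the charge on C4, the charge on C8, the charge on C1 and the charge on C9, all at the transition state.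

Where does the step end? The reaction energy in electronic energy between the separate, relaxed molecules of the two sides at ωB97M-V/def2-TZVP//B3LYP-D3(BJ)/def2-SVP in the gas phase for the benzyl member, -32.0 kcal/mol, is lower than that for the 4-methylphenyl member, -29.1 kcal/mol.

Does the C4-C1 distance at the transition state go along with the barrier in this pair?

In this pair the lower barrier in electronic energy above the separated molecules at ωB97M-V/def2-TZVP//B3LYP-D3(BJ)/def2-SVP in the gas phase goes with the longer C4-C1 distance at the transition state.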